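`CC[C@@H:4](C)[C:8](=O)[N:2]=[N+:3]=[N-:6]`

One bond has to be made, C4-N2, and two have to be broken, C4-C8 and N2-N3, to get from left to right in `CC[C@@H:4](C)[C:8](=O)[N:2]=[N+:3]=[N-:6]>>CC[C@@H:4](C)[N:2]=[C:8]=O.[N:3]#[N:6]`. As drawn, from left to right, this step is a Curtius rearrangement. The left side is one molecule, an acyl azide: the carbonyl carbon C8 carries its oxygen, the stereocentre C4 and the azide chain N2, N3, N6, in which N3 bears the formal positive charge and N6 the formal negative charge. The right side holds two molecules, the isocyanate `CC[C@@H:4](C)[N:2]=[C:8]=O` and dinitrogen `[N:3]#[N:6]`. C4 bears a hydrogen, a methyl group and an ethyl group; its fourth substituent is C8 on the left and N2 on the right, under the same stereo mark. C8-N2 rises to a double bond, and C8 stands between N2 and oxygen with a double bond to each. N3 and N6, double-bonded in the azide chain, are joined by a triple bond in dinitrogen and carry no formal charge there. Only the level of the energy changes: the geometries are those of B3LYP-D3(BJ)/def2-SVP; each reaction energy is taken between the separate, relaxed molecules of the two sides; the comparison is of electronic energies in the gas phase. The reaction energy of this step is -48.2 kcal/mol at B3LYP/def2-SVP, -45.1 kcal/mol at B3LYP-D3(BJ)/def2-SVP: a shift of +3.1 kcal/mol. For this class (224 counted steps), the shift has a median of +3.2 kcal/mol, eight of ten from +2.4 kcal/mol to +3.8 kcal/mol; among those counted, this step lies inside that span. Given a further step of the class, add 3.2 kcal/mol to its reaction energy at B3LYP/def2-SVP to estimate the one at B3LYP-D3(BJ)/def2-SVP, give or take 0.8 kcal/mol, as far as that span reaches from the median; that margin is on the change of level alone. On this step: -48.2 kcal/mol plus 3.2 kcal/mol gives -45.0 kcal/mol; the calculation at B3LYP-D3(BJ)/def2-SVP has -45.1 kcal/mol; 0.1 kcal/mol apart, inside the margin. With the geometries unchanged, a better level, ωB97M-V/def2-TZVP, gives this step a reaction energy of -53.9 kcal/mol.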